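Look at the left side of this step: `[H]/N=[CH:5]\[O:2][CH:3]=O>>O=[C:3]=[O:2].N=[CH2:5]`. What sits on the reacting atoms? C3 carries H3, a doubly bonded oxygen and O2, so you have a formyl group on O2. O2 in turn is joined to C5, and C5 bears one hydrogen and a double bond to nitrogen. That nitrogen has a hydrogen of its own, with no label.

Now read across to the right side. Which bonds change? The C5-H3 bond forms, the C3-H3 bond breaks and the C5-O2 bond breaks, while the C3-O2 bond rises to a double bond. So H3 passes from C3 to C5 in the same step in which O2 parts from C5. One molecule goes in and two come out: C3 ends up with two double bonds to oxygen, and C5 keeps its double bond to nitrogen and now carries the former H3.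

At the saddle point the reacting atoms form a ring of four atoms: H3, C3, O2 and C5. That saddle point and the minima on both sides were optimised at B3LYP-D3(BJ)/def2-SVP, in gas phase. Every other level you meet today is a single point on those structures.

Two questions are open. How high is the barrier for this step? And how far does that number differ from one level to the next? What follows is electronic energy at B3LYP-D3(BJ)/def2-SVP in the gas phase wherever nothing else is named, with each barrier counted from the minimum at the reactant end of the path.

Take the shifts ahead of the barriers themselves. What does the dispersion term do? At B3LYP-D3(BJ)/def2-SVP, in electronic energy, the D3(BJ) dispersion term moves the barrier, counted from the minimum at the reactant end of the path, by 0.1 kcal/mol, which counts as about the same. What does the next level do? In electronic energy in the gas phase, the change from B3LYP-D3(BJ)/def2-SVP to M06-2X/def2-TZVP//B3LYP-D3(BJ)/def2-SVP raises the barrier, counted from the minimum at the reactant end of the path, by 7.7 kcal/mol. And the one after it? In electronic energy in the gas phase, the change from B3LYP-D3(BJ)/def2-SVP to ωB97M-V/def2-TZVP//B3LYP-D3(BJ)/def2-SVP raises the barrier, counted from the minimum at the reactant end of the path, by 5.2 kcal/mol.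

Now the barriers themselves, in that same order, with the geometry's own level in front. With the saddle point and the minima on both sides kept as optimised at B3LYP-D3(BJ)/def2-SVP, the barrier in electronic energy above the minimum at the reactant end of the path in the gas phase comes to 56.4 kcal/mol at B3LYP-D3(BJ)/def2-SVP, 56.5 kcal/mol at B3LYP/def2-SVP, 64.0 kcal/mol at M06-2X/def2-TZVP and 61.6 kcal/mol at ωB97M-V/def2-TZVP.

What lies between the two ends of the path? The calculation arrives at a -17.9 kcal/mol reaction energy in electronic energy between the minima at the two ends of the path at B3LYP-D3(BJ)/def2-SVP in the gas phase. Beside it stands a -18.4 kcal/mol reaction energy in electronic energy between the minima at the two ends of the path at B3LYP/def2-SVP//B3LYP-D3(BJ)/def2-SVP in the gas phase. Then comes a -17.2 kcal/mol reaction energy in electronic energy between the minima at the two ends of the path at M06-2X/def2-TZVP//B3LYP-D3(BJ)/def2-SVP in the gas phase. And the fourth level gives a -18.5 kcal/mol reaction energy in electronic energy between the minima at the two ends of the path at ωB97M-V/def2-TZVP//B3LYP-D3(BJ)/def2-SVP in the gas phase.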